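`NO[C:2]([CH:5]=O)=[CH2:4]`

Four atoms carry every change in this step: C2, H5, C5 and C4, and at the saddle point they form a ring of four. Before trusting any number, it pays to read what the structures demand. The reactant is `NO[C:2]([CH:5]=O)=[CH2:4]`. In it C2 bears the oxygen of the aminooxy group, the methylene carbon C4 through a double bond, and the aldehyde carbon C5, which holds H5. The product is `NO[CH:2]1[C:5](=O)[CH2:4]1`, a three-membered carbon ring with its carbonyl group intact.

What has to happen between the two? C5-H5 breaks. C2-H5 forms, and the hydrogen ends up on the neighbouring carbon. C5-C4 forms, and that closes the small ring of the product. C2-C4 drops to a single bond. The whole change reads `NO[C:2]([CH:5]=O)=[CH2:4]>>NO[CH:2]1[C:5](=O)[CH2:4]1`.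

How high is the saddle point for such a shift of hydrogen joined to a ring closure? And how much of the answer belongs to the molecule, how much to the level chosen? A number without its convention is worth nothing to a sceptic; here energies are given in electronic energy at B3LYP-D3(BJ)/def2-SVP in the gas phase, unless something else is named, and a barrier is counted from the minimum at the reactant end of the path. The saddle point and the minima on both sides were optimised at B3LYP-D3(BJ)/def2-SVP, and every other level is a single point on those structures.

At the geometry's own level the calculation finds a barrier of 84.6 kcal/mol in electronic energy above the minimum at the reactant end of the path at B3LYP-D3(BJ)/def2-SVP in the gas phase. Where does the product end lie? The same treatment yields a reaction energy of 27.0 kcal/mol in electronic energy between the minima at the two ends of the path at B3LYP-D3(BJ)/def2-SVP in the gas phase.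

What does the neighbouring level say? For the climb it returns a barrier of 84.0 kcal/mol in electronic energy above the minimum at the reactant end of the path at B3LYP/def2-SVP//B3LYP-D3(BJ)/def2-SVP in the gas phase, and for the two ends a reaction energy of 26.5 kcal/mol in electronic energy between the minima at the two ends of the path at B3LYP/def2-SVP//B3LYP-D3(BJ)/def2-SVP in the gas phase. Set against the starting level, in electronic energy in the gas phase, the change from B3LYP-D3(BJ)/def2-SVP to B3LYP/def2-SVP//B3LYP-D3(BJ)/def2-SVP moves the barrier, counted from the minimum at the reactant end of the path, by 0.6 kcal/mol, which counts as about the same.

What remains to be asked is the third level. Its single points put the two ends at a reaction energy of 24.3 kcal/mol in electronic energy between the minima at the two ends of the path at ωB97M-V/def2-TZVP//B3LYP-D3(BJ)/def2-SVP in the gas phase. For the saddle point they deliver a barrier of 85.8 kcal/mol in electronic energy above the minimum at the reactant end of the path at ωB97M-V/def2-TZVP//B3LYP-D3(BJ)/def2-SVP in the gas phase. As for the shift, in electronic energy in the gas phase, the change from B3LYP-D3(BJ)/def2-SVP to ωB97M-V/def2-TZVP//B3LYP-D3(BJ)/def2-SVP raises the barrier, counted from the minimum at the reactant end of the path, by 1.2 kcal/mol.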